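`Cl[C:9]1=[CH:4][CH:5]=[CH:2]C1.c1coc(C[CH:7]=[O:6])n1`

The question is how the group on C9 of a cyclopentadiene changes the barrier of its addition to an aldehyde, and which other computed quantity changes from member to member alongside it.

The varied group sits directly on a reacting atom, C9, in each of the four dienes: the chloro member `Cl[C:9]1=[CH:4][CH:5]=[CH:2]C1`, the methoxy member `CO[C:9]1=[CH:4][CH:5]=[CH:2]C1`, the ethyl member `CC[C:9]1=[CH:4][CH:5]=[CH:2]C1` and the methoxycarbonyl member `COC(=O)[C:9]1=[CH:4][CH:5]=[CH:2]C1`. Each diene is a five-membered carbon ring. C9 and C4 share one double bond, C5 and C2 share the other, and a methylene carbon closes the ring between C2 and C9. C2, the opposite end of the diene, bears a hydrogen in all four. The partner is always the aldehyde `[O:6]=[CH:7]Cc1ncco1`. Its carbonyl carbon C7 carries a hydrogen and a methylene group, and that methylene links it to the oxazole ring at the carbon between the ring oxygen and the ring nitrogen.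

The chloro member, drawn with labels, is `Cl[C:9]1=[CH:4][CH:5]=[CH:2]C1.c1coc(C[CH:7]=[O:6])n1>>Cl[C@:9]12C[C@H:2]([CH:5]=[CH:4]1)[O:6][C@@H:7]2Cc1ncco1`. Two bonds form in every member: C9-C7 and C2-O6. C7-O6 drops to a single bond, C9-C4 and C5-C2 drop to single bonds, and C4-C5 rises to a double bond. The reacting atoms C9, C4, C5, C2, O6 and C7 form a ring of six atoms at the transition state. The new C9-C7 bond ends at the carbon that carries the varied group, and the new C2-O6 bond ends at the opposite end of the diene. In the product C9 has four neighbours: the group, C7, C4 and the ring methylene.

The members fall into two pairs by the atom bound to C9. In chloro and methoxy that atom is a heteroatom: chlorine, or an oxygen bearing a methyl group. In ethyl and methoxycarbonyl it is carbon. Ethyl attaches through a methylene carbon. Methoxycarbonyl attaches through a carbonyl carbon, whose carbon-oxygen double bond stands next to the C9-C4 double bond.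

The forecaster reasoned that a methoxy group would raise the occupied frontier orbital of the diene and would cost little at C9. It expected the lowest barrier for that member. Chlorine was thought to be a weaker donor that would polarise the diene and ease the approach of C7 to C9 (probably a mistake about the direction, since a donor on C9 makes C2 the more nucleophilic end), and the forecaster judged that it should come second. The forecaster argued that the ester group would pull electron density out of the diene and widen the frontier gap; it reasoned that electrostatic contact with the developing charges would offset part of this, and it expected third place. The forecaster thought that ethyl would donate weakly and would push against the side chain of the aldehyde at C9, and it expected the highest barrier there.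

Now to the energies: what follows is electronic energy at ωB97M-V/def2-TZVP on geometries from B3LYP-D3(BJ)/def2-SVP in the gas phase, with each barrier counted from the separated molecules, wherever nothing else is named. The blind forecast that the barriers would rise in the order the methoxy member, the chloro member, the methoxycarbonyl member and the ethyl member does not hold: in rising order of the barrier in electronic energy above the separated molecules at ωB97M-V/def2-TZVP//B3LYP-D3(BJ)/def2-SVP in the gas phase: the ethyl member, 16.1 kcal/mol, and the chloro member, 16.3 kcal/mol, and the methoxycarbonyl member, 16.5 kcal/mol, about the same; the methoxy member, 19.6 kcal/mol. Those values enclose a range of 3.5 kcal/mol between the lowest and the highest value of the barrier in electronic energy above the separated molecules at ωB97M-V/def2-TZVP//B3LYP-D3(BJ)/def2-SVP in the gas phase in the series.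

Does the reaction energy change from member to member as well? In rising order of the reaction energy in electronic energy between the separate, relaxed molecules of the two sides at ωB97M-V/def2-TZVP//B3LYP-D3(BJ)/def2-SVP in the gas phase: the chloro member, -15.0 kcal/mol, and the ethyl member, -14.7 kcal/mol, about the same; the methoxycarbonyl member, -13.0 kcal/mol; the methoxy member, -11.4 kcal/mol.

Turning to the transition states themselves, the charges are IAO charges and the bond orders are of Wiberg's kind, in the IAO basis, at B3LYP-D3(BJ)/def2-SVP. The transition state is central in all four members.

How far apart are C9 and C7 at that point? In rising order of the length of C9-C7 at the transition state: the chloro member, 1.97 Å, and the methoxy member, 1.97 Å, and the ethyl member, 1.98 Å, about the same; the methoxycarbonyl member, 2.04 Å. For the other new bond, between the diene end and the carbonyl oxygen, in rising order of the length of C2-O6 at the transition state: the methoxycarbonyl member, 1.93 Å; the ethyl member, 2.03 Å, and the methoxy member, 2.05 Å, and the chloro member, 2.06 Å, about the same.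

How is charge spread over the reacting atoms, and where does the group make itself felt? At C9, the atom that bears the group, in rising order of the charge on C9 at the transition state: the methoxycarbonyl member, -0.07 e; the chloro member, -0.02 e; the ethyl member, 0.01 e; the methoxy member, 0.18 e. At C2, the opposite end of the diene, in rising order of the charge on C2 at the transition state: the methoxy member, 0.00 e, and the chloro member, 0.01 e, and the ethyl member, 0.01 e, about the same; the methoxycarbonyl member, 0.04 e. On the aldehyde side, at the carbonyl oxygen, in rising order of the charge on O6 at the transition state: the chloro member, -0.47 e, and the ethyl member, -0.47 e, and the methoxy member, -0.47 e, about the same; the methoxycarbonyl member, -0.44 e. The carbonyl carbon C7 of the aldehyde shows a charge of 0.16 e on C7 at the transition state of the chloro member and a charge of 0.13 e on C7 at the transition state of the methoxy member. Beside these stand a charge of 0.15 e on C7 at the transition state of the ethyl member and a charge of 0.16 e on C7 at the transition state of the methoxycarbonyl member.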